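A student asks: what happens to the barrier of this cycloaddition when the trifluoromethyl group on the alkyne is replaced by a trifluoromethoxy group?

Let us begin with what the drawings show. The trifluoromethyl member is `CC(C)[N:3]=[N+:8]=[N-:6].FC(F)(F)C[C:1]#[CH:7]>>CC(C)[n:3]1[n:8][n:6][cH:7][c:1]1CC(F)(F)F`, and the trifluoromethoxy member is `CC(C)[N:3]=[N+:8]=[N-:6].FC(F)(F)OC[C:1]#[CH:7]>>CC(C)[n:3]1[n:8][n:6][cH:7][c:1]1COC(F)(F)F`. The azide is the same in both, with its isopropyl group on N3. N3 bonds to C1 and N6 bonds to C7, so two bonds form. The drawn product holds a ring of five atoms. C7 carries a hydrogen, and C1 carries a methylene group. The change sits on the far side of that methylene: a trifluoromethyl group in one member, a trifluoromethoxy group in the other. The group therefore stands not on an atom that gains a bond but on an atom next to one, with the methylene between it and C1.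

What would one expect from these structures alone? The forecaster reasoned that neither group was conjugated with the triple bond. It reasoned that each group could reach the reacting atoms only inductively. The forecaster judged the two inductive pulls to be closely matched. Each pull was expected to nudge the barrier down by a nearly equal amount. The forecaster concluded that the two barriers would lie essentially on top of each other, with no confident direction to what remained.

Unless something else is named, barriers are counted from the separated molecules and given in electronic energy, in the gas phase, at ωB97M-V/def2-TZVP//B3LYP-D3(BJ)/def2-SVP. The blind forecast that the two barriers would come out about the same does not hold: the barrier in electronic energy above the separated molecules at ωB97M-V/def2-TZVP//B3LYP-D3(BJ)/def2-SVP in the gas phase for the trifluoromethoxy member, 16.6 kcal/mol, is lower than that for the trifluoromethyl member, 19.0 kcal/mol. On the size of the gap, the blind forecast of 0.5 kcal/mol for the gap between the two barriers in electronic energy above the separated molecules at ωB97M-V/def2-TZVP//B3LYP-D3(BJ)/def2-SVP in the gas phase came out 1.9 kcal/mol too small. In the calculation, the barrier in electronic energy above the separated molecules at ωB97M-V/def2-TZVP//B3LYP-D3(BJ)/def2-SVP in the gas phase of the trifluoromethyl member lies 2.4 kcal/mol above that of the trifluoromethoxy member.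

Now to the transition states, one member at a time. By bond order is meant the Wiberg bond order in the IAO basis, at B3LYP-D3(BJ)/def2-SVP. C1 carries the methylene that leads to the changed group. The bond to ask about is N3-C1, and N6-C7 stands beside it. Start with the trifluoromethyl member, where N3-C1 at the transition state of the trifluoromethyl member, 2.20 Å, is longer than N6-C7, 2.16 Å. N6-C7 and N3-C1 are about equally far along at the transition state of the trifluoromethyl member. Turn then to the trifluoromethoxy member, where N6-C7 at the transition state of the trifluoromethoxy member, 2.13 Å, is shorter than N3-C1, 2.21 Å. N6-C7 and N3-C1 are about equally far along at the transition state of the trifluoromethoxy member.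

Set side by side, the two members are about the same in the N3-C1 distance, the N6-C7 distance, the mean share of their change in bond order that the two forming bonds have made and the synchronicity, all at the transition state. As for the place of the saddle point on the path, the transition state is early in both members.

The step ends in the ring-closed product, and there the reaction energy in electronic energy between the separate, relaxed molecules of the two sides at ωB97M-V/def2-TZVP//B3LYP-D3(BJ)/def2-SVP in the gas phase for the trifluoromethoxy member, -77.8 kcal/mol, is lower than that for the trifluoromethyl member, -75.8 kcal/mol. The final pair of barriers comes from the geometry optimisations themselves, where the barrier in electronic energy above the separated molecules at B3LYP-D3(BJ)/def2-SVP in the gas phase for the trifluoromethyl member, 13.3 kcal/mol, is higher than that for the trifluoromethoxy member, 9.6 kcal/mol.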